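`CC(C)(C)O[C:3](=[CH2:9])[CH-:2][N+:6](C)=[CH2:4]>>CC(C)(C)O[C:3]1=[CH:2][N:6](C)[CH2:4][CH2:9]1`

`C[N+:6]([CH-:2][C:3](Oc1ccccc1)=[CH2:9])=[CH2:4]>>C[N:6]1[CH:2]=[C:3](Oc2ccccc2)[CH2:9][CH2:4]1`

Taken from left to right as drawn, the one reaction is a 1,5-electrocyclisation of a C-vinyl azomethine ylide and so is the other.

The single change between the two structures is one group on C3: the tert-butoxy member carries a tert-butoxy group there, the phenoxy member a phenoxy group. On the left-hand side of each reaction stands an open chain with two formal charges. N6 is positive and has a methyl group, a double bond to the methylene carbon C4 and a single bond to C2. C2 is a negatively charged methine carbon bonded to C3, and C3 has a double bond to the methylene carbon C9. On the right-hand side stands a five-membered ring with one nitrogen atom and no formal charges. The bond that the right-hand side has and the left-hand side has not is C4-C9, a new bond that closes the ring. C2-C3 rises to a double bond. N6-C4 drops to a single bond, and C3-C9 drops to a single bond. On each side the changed group is bonded through its oxygen to C3, itself an atom whose bonds change. The tert-butyl carbons and the phenyl ring lie further off, beyond that oxygen.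

Lower means further towards the negative; at 1.0 kcal/mol or less apart, two reaction energies are too close to call; both reaction energies are defined alike: the difference between the reactant and the product, each at its lowest located minimum, with the left-hand side subtracted; the structures of reactants and products were optimised once, in the gas phase, and both media use them; what is compared throughout is the electronic reaction energy at B3LYP-D3(BJ)/def2-SVP.

The tert-butoxy member has a reaction energy of -35.6 kcal/mol in the gas phase, the phenoxy member one of -33.8 kcal/mol: the tert-butoxy member is lower in reaction energy by 1.8 kcal/mol.

In a conductor-like polarizable continuum model of acetonitrile the tert-butoxy member shows a reaction energy of -33.6 kcal/mol, the phenoxy member one of -31.7 kcal/mol, so that the tert-butoxy member lies 1.9 kcal/mol lower.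

The phenoxy member's reaction energy less the tert-butoxy member's equals the energy of an exchange on paper, in which the phenoxy member's reaction runs forwards and the tert-butoxy member's backwards.

On going from the gas phase to the conductor-like model of acetonitrile the reaction energy of the tert-butoxy member shifts by +2.0 kcal/mol, the one of the phenoxy member by +2.1 kcal/mol; the difference between the two changes by 0.1 kcal/mol, from +1.8 kcal/mol to +1.9 kcal/mol.

The count for this class covers 122 pairs built from 78 reactions: 0.7 kcal/mol is the median size of a difference's change, 1.8 kcal/mol that of a reaction energy's shift; in eight pairs out of ten the change is 1.5 kcal/mol or less; 107 pairs can be ranked in the gas phase, and in the conductor-like model of acetonitrile the ranking is unchanged in 93, reversed in 1 and lost, as too close, in 13; this pair was itself counted.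

Looking ahead to the next pair of this class, take the difference as it stands in the gas phase and use that value in the conductor-like model of acetonitrile: eight pairs out of ten stay within 1.5 kcal/mol; of the 107 ranked pairs the ranking survives in 93; for a single reaction energy the median shift is 1.8 kcal/mol, two times the difference's 0.7 kcal/mol or more; whether the continuum model is right in itself, these counts do not say.

Held against that rule, this pair's difference changes by 0.1 kcal/mol, within the rule's 1.5 kcal/mol; and the tert-butoxy member keeps the lower reaction energy from the gas phase to the conductor-like model of acetonitrile.

How often such an estimate holds was counted on some computed cases of the class; for further cases it may hold less often.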